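Problem: for the fragmentation `C=[C:2]([OH:6])[CH:1](N)[C:4](C)=O>>C=[C:2]=[CH:1]N.C[C:4](=O)[OH:6]`, how high is the barrier, and how long are C4-O6, C1-C4 and C2-O6 at the transition state? The convention is this: barriers are counted from the reactant as the data set optimised it on its own; unless something else is named they are given in electronic energy, in the gas phase, at B3LYP-D3/TZVP. The energies are the RGD1 data set's own, at B3LYP-D3/TZVP; the set assigned the saddle point to this reaction with a trained classifier and reports no path followed from it at a DFT level; bond orders and charges are ours, at B3LYP-D3(BJ)/def2-SVP on the data set's geometries.

Solution. Read the structures as drawn. In the reactant `C=[C:2]([OH:6])[CH:1](N)[C:4](C)=O`, the carbon C1 carries the amino group and is bonded to two carbons that matter here. One is C2, which bears the hydroxyl oxygen O6 and a terminal methylene group. The other is C4, the carbonyl carbon of the acetyl group. On the product side stand two molecules, `C=[C:2]=[CH:1]N` and `C[C:4](=O)[OH:6]`. In the second of these, O6 is the hydroxyl oxygen on C4. Three bonds therefore change as drawn. C4-O6 forms. C1-C4 breaks. C2-O6 breaks. C1-C2 rises to a double bond, which gives the cumulated pair of double bonds in the amine product. The reacting atoms C1, C2, O6 and C4 form a ring of four atoms at the saddle point.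

What would one say about the height of the barrier from the structures alone? The forecaster reasoned that a four-centre exchange aligns its breaking and forming bonds badly and has poor orbital overlap. It thought that the amino group on C1 would help by donating into the developing double bond. It reasoned that O6 should be a fair nucleophile toward the polarised carbon C4. The forecaster concluded that the barrier should be high all the same. The calculation gives a 70.0 kcal/mol barrier in electronic energy at B3LYP-D3/TZVP in the gas phase (above the reactant as the data set optimised it on its own). On the height of the climb: the blind forecast of 52.0 kcal/mol for the barrier in electronic energy at B3LYP-D3/TZVP in the gas phase (above the reactant as the data set optimised it on its own) came out 18.0 kcal/mol too low. The two sides are set against each other by a reaction energy of 20.8 kcal/mol in electronic energy at B3LYP-D3/TZVP in the gas phase (between the molecules of the two sides, each as the data set optimised it on its own). For the back reaction the calculation gives a 49.2 kcal/mol reverse barrier in electronic energy at B3LYP-D3/TZVP in the gas phase (above the separate products, each as the data set optimised it on its own).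

How long are the two breaking bonds at the saddle point? The forecaster reasoned that cleavage of the carbon-carbon bond should be the hardest part of the step. It expected that bond to be stretched well past a normal single bond. The forecaster thought that the carbon-oxygen bond to C2 should be less extended, because it pictured the oxygen as partly attached to C4. The calculated geometry of the four-membered ring shows 1.63 Å for C4-O6 and 1.92 Å for C1-C4 and 1.95 Å for C2-O6 at the transition state. On the carbon-carbon bond: the forecast of 2.10 Å for C1-C4 came out 0.18 Å too long. On the carbon-oxygen bond: the forecast of 1.95 Å for C2-O6 came out exactly right, which counts as a hit.

How far has each bond come? A word on the measures used: the charges are IAO charges and the bond orders are of Wiberg's kind, in the IAO basis, at B3LYP-D3(BJ)/def2-SVP on the data set's geometries. For the new bond, C4-O6 stands at 57% of its change in bond order at the transition state. For the two breaking bonds, C1-C4 stands at 49% of its change in bond order, and C2-O6 stands at 65% of its change in bond order. Comparing these two breaking bonds, C2-O6 is further along than C1-C4 at the transition state, and the bond order of C1-C4 at the transition state, 0.48, is larger than that of C2-O6, 0.35. The bond that becomes part of the allene shows a C1-C2 bond order of 1.29 at the transition state. Over the ring as a whole, the three forming and breaking bonds have made 57% of their change in bond order on average, and the transition state is central.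

Answer: a barrier of 70.0 kcal/mol in electronic energy at B3LYP-D3/TZVP in the gas phase (above the reactant as the data set optimised it on its own); C4-O6 at 1.63 Å and C1-C4 at 1.92 Å and C2-O6 at 1.95 Å at the transition state.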